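Look at these two starting materials side by side and find the one place where they part. In the hydrogen member, `N/[CH:3]=[C:1](\N)C[C:7](O)=[O:8]`, C3 carries a hydrogen atom; in the hydroxy member, `N/[C:3](O)=[C:1](\N)C[C:7](O)=[O:8]`, the same carbon carries a hydroxy group. Everything else is the same atom for atom.

Where does that position sit relative to the chemistry? Read the hydrogen member's reaction, `N/[CH:3]=[C:1](\N)C[C:7](O)=[O:8]>>N[CH:3]1[O:8][C:7]2(O)C[C:1]21N`. The bond C7-C1 forms and the bond C3-O8 forms. The double bond C1-C3 drops to a single bond, and the carbonyl bond C7-O8 drops to a single bond too. The four reacting atoms make up a ring of four at the transition state. The varied group stands directly on C3, an atom that takes on a new bond to oxygen.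

That leaves you with several open questions. What does the hydroxy group do to the height of the barrier? How far has each new bond come at the saddle point? What charge does C3 carry there? Where does the step end in energy?

Start with the barrier, and fix the conventions beforehand: the level is ωB97M-V/def2-TZVP//B3LYP-D3(BJ)/def2-SVP in the gas phase and the energies are given in electronic energy, unless something else is named; a barrier is counted from the minimum at the reactant end of the path. The calculation gives this result: from the hydrogen member to the hydroxy member the barrier in electronic energy above the minimum at the reactant end of the path at ωB97M-V/def2-TZVP//B3LYP-D3(BJ)/def2-SVP in the gas phase goes down by 5.2 kcal/mol, from 61.9 kcal/mol to 56.7 kcal/mol.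

Now to the transition states, and again a convention is needed: the charges are IAO charges and the bond orders are of Wiberg's kind, in the IAO basis, at B3LYP-D3(BJ)/def2-SVP. The group stands on C3. What charge sits on that atom? According to the calculation, the charge on C3 at the transition state of the hydroxy member, 0.47 e, is more positive than that at the transition state of the hydrogen member, 0.16 e. Across the four-membered ring lies C7, the carbonyl carbon, and there the calculation finds that the charge on C7 at the transition state of the hydrogen member, 0.47 e, is more positive than that at the transition state of the hydroxy member, 0.44 e.

Which of the two new bonds has come further in each member? The calculation finds that at the transition state of the hydrogen member, C7-C1 is further along than C3-O8. Likewise, at the transition state of the hydroxy member, C7-C1 is further along than C3-O8.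

You can tick off several quantities in one go, for the calculation finds that the two members are about the same in the share of its change in bond order that C3-O8 has made, the charge on C1 and the charge on O8, all at the transition state. That takes care of the bond at the substituted carbon itself.

What about the carbon-carbon bond that closes the three-membered ring of the product? The calculation finds that the share of its change in bond order that C7-C1 has made at the transition state of the hydrogen member, 80%, is smaller than that at the transition state of the hydroxy member, 92%.

And where does the step end? For the products, the calculation finds that the reaction energy in electronic energy between the minima at the two ends of the path at ωB97M-V/def2-TZVP//B3LYP-D3(BJ)/def2-SVP in the gas phase for the hydrogen member, 47.7 kcal/mol, and that for the hydroxy member, 47.0 kcal/mol, are about the same.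

One question remains for you. Which share of bond making at C7-C1 goes with which barrier in this pair?

In this pair the lower barrier in electronic energy above the minimum at the reactant end of the path at ωB97M-V/def2-TZVP//B3LYP-D3(BJ)/def2-SVP in the gas phase goes with the larger share of its change in bond order that C7-C1 has made at the transition state.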